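Which bonds have to be made and broken, and what does each molecule become, in the step `COc1ccc([Se:1]C)cc1.FC(F)(F)[C:9](=[O:4])[O:8][OH:6]>>COc1ccc([Se@@:1](C)=[O:6])cc1.FC(F)(F)[C:9]([OH:4])=[O:8]`?

The step drawn here, read from left to right, is an oxidation of a selenide to the selenoxide by a peracid.

Se1-O6 and H6-O4 have to be made; O6-H6 and O6-O8 have to be broken. On the left, the selenide has Se1 bonded to two carbons: a methyl carbon and a carbon of a six-membered benzene ring. That ring bears a methoxy group para to Se1. Its partner is trifluoroperacetic acid, in which C9 carries a trifluoromethyl group, a double bond to O4 and a single bond to O8. O8 is joined to O6, and O6 bears H6.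

On the right stand the selenoxide and trifluoroacetic acid. O6 passes from O8 to Se1, where it is drawn with a double bond. Se1 then has three neighbours: the methyl carbon, the ring carbon and O6. O6 has two neighbours on the left, O8 and H6, and one on the right, Se1. The selenoxide is drawn with a defined configuration at Se1, and the selenide has no such centre. H6 passes from O6 to O4, which becomes the hydroxyl oxygen of the acid. C9-O4 drops to a single bond. O8-C9 rises to a double bond, and O8, which held O6 on the left, becomes the carbonyl oxygen.

The two levels differ in how the energy is computed, not in the structures: the geometries are those of B3LYP-D3(BJ)/def2-SVP; a reaction energy is the difference between the separate, relaxed molecules of the two sides; the energies are electronic, in the gas phase.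

This step's reaction energy reads -27.8 kcal/mol at B3LYP/def2-SVP and -28.9 kcal/mol at B3LYP-D3(BJ)/def2-SVP, a shift of -1.1 kcal/mol.

In this class, with 47 steps counted, the shift has a median of -1.1 kcal/mol, eight of ten from -1.8 kcal/mol to -0.9 kcal/mol; this step, one of those counted, lies inside that span.

For a further step of this class, the class's rule gives that step's reaction energy at B3LYP-D3(BJ)/def2-SVP as the one at B3LYP/def2-SVP less 1.1 kcal/mol, usually to within 0.7 kcal/mol, as far as that span reaches from the median; it is the shift's spread that the margin measures: how near either level comes to the true value is another matter; a margin of more than half the median (0.7 kcal/mol on 1.1 kcal/mol) leaves the sign of the shift settled in eight cases of ten and its size open between -1.8 kcal/mol and -0.9 kcal/mol: what carries over is which way, not how far.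

Worked on this step, -27.8 kcal/mol less 1.1 kcal/mol makes -28.9 kcal/mol: the value at B3LYP-D3(BJ)/def2-SVP, to the tenth; taken over unchanged, the value at B3LYP/def2-SVP would lie 1.1 kcal/mol from the one at B3LYP-D3(BJ)/def2-SVP.

How often such an estimate holds was counted on some computed cases of the class; for further cases it may hold less often.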